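Which bonds have to be made and broken, label by label, in `C1COC([C:8]2=[CH:2][CH2:7]C[CH2:3]2)O1>>C1COC([C:8]2=[CH:3]C[CH:7]=[CH:2]2)O1.[H][H]`?

The step drawn here, read from left to right, is a loss of dihydrogen from a five-membered ring (a 1,4-elimination across the ring).

What has to be made, and what has to be broken? One bond forms, H3-H7, and it joins two hydrogens from separate ring carbons into dihydrogen. Two bonds break, H3-C3 and C7-H7. Three carbon-carbon bonds of the ring change their order as well.

What is the starting molecule? It is a cyclopentene. Its ring holds five carbons: C8, C2, C7, C3 and one unlabelled methylene carbon that links C7 to C3. The double bond of the ring is C8-C2, and C2 bears one hydrogen.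

What sits on C8? C8 carries the ring's one substituent, a dioxolane ring attached through the carbon that stands between its two oxygens. Neither oxygen of that group carries a bond that changes, and neither do its carbons.

Where do the two hydrogens start? H3 stands on C3 and H7 stands on C7. Both of these are methylene carbons, and each has a second hydrogen that stays in place. C3 is bonded to C8 and C7 is bonded to C2, so the four reacting carbons form the chain C3, C8, C2, C7, with a hydrogen lost from each end.

What becomes of the carbon framework? C3-C8 rises to a double bond, C2-C7 rises to a double bond, and C8-C2 drops to a single bond. The ring of the product is a cyclopentadiene with its unlabelled methylene carbon between C3 and C7. C3, C2 and C7 each bear one hydrogen, and C8 bears the dioxolane ring.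

The geometries come from B3LYP-D3(BJ)/def2-SVP; the barriers, electronic energies in the gas phase, count from the reactant at its lowest located minimum.

The barrier of this step: 61.4 kcal/mol at B3LYP-D3(BJ)/def2-SVP; 61.7 kcal/mol at B3LYP-D3(BJ)/def2-TZVP; the move, +0.3 kcal/mol.

The class's own record, 149 steps computed alike: a median move of +0.9 kcal/mol, eight of ten from +0.3 kcal/mol to +1.7 kcal/mol: this step lies at the lower edge of that span.

The barrier at B3LYP-D3(BJ)/def2-SVP with the class's median added came within 0.8 kcal/mol of the barrier at B3LYP-D3(BJ)/def2-TZVP in eight of ten or more of these steps: allow for as much on a next step of the class.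

On this step itself 61.4 kcal/mol with the median added gives 62.3 kcal/mol, 0.6 kcal/mol from the 61.7 kcal/mol at B3LYP-D3(BJ)/def2-TZVP: within that allowance.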